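Which bonds have to be made and broken, by their atom labels, in `N#CC[N:7]=[N+:8]=[N-:5].CO/[CH:2]=[CH:3]\C>>CO[C@H:2]1[N:7](CC#N)[N:8]=[N:5][C@H:3]1C`?

The step drawn here, read from left to right, is a 1,3-dipolar cycloaddition of an azide to an alkene.

N7-C2 forms and N5-C3 forms, and nothing breaks outright. N7-N8 drops to a single bond, and C2-C3 drops to a single bond.

What does each molecule bring to those bonds? The azide `N#CC[N:7]=[N+:8]=[N-:5]` is a chain of three nitrogens, N7, N8 and N5. N7 is the end of the chain that carries a methylene group, and that methylene group bears the cyano group. As drawn, N8 has a formal positive charge and N5 a formal negative charge. The alkene `C/[CH:3]=[CH:2]\OC` has a methoxy group on C2 and a methyl group on C3, drawn cis across the double bond, and each of these two carbons also carries one hydrogen.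

What stands at the end of the step? The product `CO[C@@H:2]1[C@H:3](C)[N:5]=[N:8][N:7]1CC#N` has a five-membered ring of C2, C3, N5, N8 and N7, and it has no formal charges. C2 and C3 are both stereocentres as drawn.

Every barrier is taken from the separated molecules; a solvent model enters by single points alone, on the geometries optimised in the gas phase; one level serves throughout, B3LYP-D3(BJ)/def2-SVP, and the energies are electronic.

In the gas phase this step's barrier is 9.0 kcal/mol; in a conductor-like polarizable continuum model of toluene it is 10.2 kcal/mol: a change of +1.2 kcal/mol.

Taking the 759 counted steps of the class together, the median of the shifts is +0.9 kcal/mol, and +0.4 kcal/mol to +1.6 kcal/mol is the span of eight in ten; this step, itself counted, lies within that span.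

Should a further step of the class come up, add 0.9 kcal/mol to the value in the gas phase, and the result estimates that step's barrier in the conductor-like model of toluene; that estimate has a margin of 0.7 kcal/mol, the span's greatest distance from the median; the margin is on the shift alone, not on how true the continuum model is; at 0.7 kcal/mol the margin is over half of the median's 0.9 kcal/mol: the rule says which way the barrier shifts rather than how far.

Worked through for this step, 9.0 kcal/mol plus 0.9 kcal/mol equals 9.9 kcal/mol, beside 10.2 kcal/mol computed in the conductor-like model of toluene; the two lie 0.3 kcal/mol apart, inside the margin; the barrier in the gas phase, left as it is, lies 1.2 kcal/mol from the value computed in the conductor-like model of toluene.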